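Bonds to make and break, by label, in `N#CC[C@@H:4]1[CH:9]=[CH:5][S:7]1>>N#CC/[CH:4]=[CH:9]/[CH:5]=[S:7]`: S7-C4 breaks, and no pair of atoms that stands apart on the left gets joined on the right. As drawn, from left to right, this step is a four-electron ring opening of a 2H-thiete. The reactant is a four-membered ring with one sulfur and one carbon-carbon double bond in it. In that ring C4 is the saturated carbon, a stereocentre as drawn, holding one hydrogen and the cyanomethyl arm. C5 and C9 are the two alkene carbons, each with one hydrogen. The product is an open chain, a thioaldehyde with S7 at its end. S7-C5 rises to a double bond, C5-C9 drops to a single bond, and C9-C4 rises to a double bond. C4 is now an alkene carbon and no stereocentre, and the cyanomethyl arm and C5 are drawn trans across C9-C4. Each reaction energy is taken between the reactant and the product, each at its lowest located minimum; the geometries come from B3LYP-D3(BJ)/def2-SVP and stay the same at both levels; the comparison is of electronic energies in the gas phase. For this step the calculation gives a reaction energy of -4.1 kcal/mol at M06-2X/def2-TZVP and of -2.8 kcal/mol at ωB97M-V/def2-TZVP; that is a shift of +1.3 kcal/mol. Within the class, over 106 counted steps, the shift has a median of +1.4 kcal/mol, eight of ten from +0.6 kcal/mol to +2.1 kcal/mol; this step is among those counted and lies inside that span. On a further step of the class, the estimate of the reaction energy at ωB97M-V/def2-TZVP is the value at M06-2X/def2-TZVP plus 1.4 kcal/mol, give or take 0.8 kcal/mol, as far as that span reaches from the median; what the margin covers is the shift's spread among the counted steps, not the error of either level; in this class the margin exceeds half of the median shift (0.8 kcal/mol against 1.4 kcal/mol): eight of ten counted steps shift the same way, by anything from +0.6 kcal/mol to +2.1 kcal/mol, so the rule gives the direction rather than the size. On this step: -4.1 kcal/mol plus 1.4 kcal/mol gives -2.7 kcal/mol, against -2.8 kcal/mol at ωB97M-V/def2-TZVP, 0.1 kcal/mol away, inside the margin; taken over unchanged, the value at M06-2X/def2-TZVP would lie 1.3 kcal/mol from the one at ωB97M-V/def2-TZVP.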